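For the reaction `c1cccc(-c2n(c3c(CCC3)c2)C[C:5]#[CH:8])c1.[N+:4](=[N-:2])=[N:6]C1CCCCC1>>C1([n:6]2[cH:8][c:5](Cn3c4c(cc3-c3ccccc3)CCC4)[n:2][n:4]2)CCCCC1`, what is the barrier, and how long are C8-N6 and C5-N2 at the saddle?

In kind, the step is a cycloaddition of an azide to a terminal alkyne that gives the 1,4-triazole.

In the substrate the triple bond joins C5 and C8; C8 carries a hydrogen, and C5 carries the methylene group on the pyrrole nitrogen. That pyrrole bears a phenyl group and is fused to a five-membered carbocycle. In the cyclohexyl azide N6 carries the cyclohexyl ring, N4 stands in the middle and N2 is terminal. In the product C8-N6 and C5-N2 are new bonds, and C5, C8, N6, N4 and N2 make up the triazole ring.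

The forecaster saw the structures, the bonds that change, the method and the questions, and no number. The forecaster judged the alkyne essentially unactivated, with a methylene group carrying the pyrrole nitrogen as its only neighbour. It reasoned that the cyclohexyl azide was a plain alkyl azide. The barrier should therefore resemble that of the simplest pairs of alkyl azide and alkyne, because the azide would have to bend and the alkyne to distort before much bonding was repaid. The forecaster thought that dispersion contact of the phenylpyrrole unit and the cyclohexyl ring would pull the value a little below that of small model systems.

For the transition state the forecaster expected both forming bonds to be long. It expected the bond to the substituted azide nitrogen N6 to be the further formed one, and it thought that the terminal alkyne carbon C8 would favour further shortening of C8-N6. The forecaster expected C5-N2 to be the longer bond, with C5 carrying the methylene group and N2 the terminal nitrogen.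

A neural network potential named OrbMol v2 yielded both energies and geometries. The potential approximates ωB97M-V/def2-TZVPD. A small network trained on like steps at the potential's target DFT level corrected both geometries and energies. The zero is the isolated molecules, with gas-phase electronic energy.

The computation yields a barrier of 19.6 kcal/mol. The blind guess of 16.0 kcal/mol for the barrier came out 3.6 kcal/mol too low. The barrier rests on a single initial conformer.

For the step as a whole the two sides differ by a reaction energy of -76.3 kcal/mol between the separate, relaxed molecules of the two sides. The optimised product has C8-N6 of length 1.35 Å at the end of the path and a C5-N2 distance of 1.36 Å at the product end.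

Turning to the transition state, GFN2-xTB gave the Wiberg bond orders and the charges. The substrate's triple bond appears there as C8-C5 with a bond order of 2.58 in the transition structure, and the azide shows N6-N4 with a bond order of 1.46 and N4-N2 with a bond order of 2.10. The forming bonds appear as C8-N6 with a bond order of 0.27 and C5-N2 with a bond order of 0.26.

The computed saddle point has C8-N6 at 2.12 Å in the transition structure. The forecast of 2.04 Å for C8-N6 lay 0.08 Å too short. The second forming bond stands at a C5-N2 distance of 2.18 Å at the saddle. The forecast of 2.26 Å for C5-N2 came out 0.08 Å too long.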